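What do I make of the barrier of this step, `c1coc([C:8]2=[CH:7][CH2:5][N:1]=[N:6][CH2:4]2)n1>>c1coc([C:8]([CH:7]=[CH2:5])=[CH2:4])n1.[N:6]#[N:1]`, and how far does it carry to a further step like it?

As drawn, from left to right, this step is a retro-Diels-Alder loss of dinitrogen from a 3,6-dihydropyridazine to a diene.

Start with what sits at the reacting atoms. C8 of the six-membered ring in `[CH:7]1=[C:8](c2ncco2)[CH2:4][N:6]=[N:1][CH2:5]1` bears an oxazole ring, joined through the carbon between that ring's oxygen and nitrogen, and holds no hydrogen. C8 is bonded to the methylene carbon C4 and, by the ring's carbon-carbon double bond, to C7, which bears one hydrogen. C7 is bonded to the second methylene carbon, C5. C4 is bonded to N6 and C5 to N1, and a double bond joins N1 and N6.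

In the step, C4-N6 and C5-N1 break. N1-N6 rises to the triple bond of dinitrogen, `N#N`. C4-C8 rises to a double bond, C7-C5 rises to a double bond, and C8-C7 drops to a single bond. The organic product is the diene `[CH2:5]=[CH:7][C:8](=[CH2:4])c1ncco1`, with C4 and C5 as its two methylene ends and the oxazole ring on the inner carbon C8.

Every structure stays as optimised in the gas phase; a solvent model changes the energy alone; as its zero a barrier has the reactant at its lowest located minimum; the level is B3LYP-D3(BJ)/def2-SVP throughout, and the kind of energy is electronic.

For this step the calculation gives a barrier of 12.2 kcal/mol in a conductor-like polarizable continuum model of acetonitrile and of 13.1 kcal/mol in the SMD (solvation model based on density) continuum model of acetonitrile, a shift of +0.9 kcal/mol with the change of model.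

Across the 345 steps counted in this class, this change of model moves the barrier by +0.7 kcal/mol in the median; +0.5 kcal/mol to +0.9 kcal/mol covers eight of ten steps; this step is one of the counted; it lies at the upper edge of that span.

With a further step of the class in view, add 0.7 kcal/mol to the value in the conductor-like model of acetonitrile, and the result estimates that step's barrier in the SMD model of acetonitrile; that estimate has a margin of 0.2 kcal/mol, the span's greatest distance from the median; the margin speaks of the shift alone and leaves open whether either model is right.

Taking this step as the case, 12.2 kcal/mol plus 0.7 kcal/mol is 12.9 kcal/mol, beside 13.1 kcal/mol computed in the SMD model of acetonitrile, and that leaves 0.2 kcal/mol, inside the margin; had nothing been added, 0.9 kcal/mol would lie between the two.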